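How high is the barrier of this step, and what does that number depend on? In `CO[CH:6]=[C:5]=O.Fc1cc(F)cc([CH:7]=[O:8])c1>>CO[C@@H:6]1[C:5](=O)[O:8][C@H:7]1c1cc(F)cc(F)c1`, the methoxy group sits on C6, which is doubly bonded to the ketene carbon C5, while the aldehyde carbon C7 carries a phenyl ring with two fluorine atoms and is doubly bonded to O8. The new bonds are C6-C7 and C5-O8, and C6-C5 and C7-O8 each drop to a single bond. As drawn, from left to right, this step is a [2+2] cycloaddition of a ketene with a carbonyl compound to a beta-lactone.

The forecaster reasoned that the methoxy group would make the ketene more reactive. It reasoned that the two fluorine atoms would make the aldehyde a better electrophile. The forecaster still judged that the addition would come with difficulty; it pictured a twisted approach, and it expected the aldehyde to give up its conjugation with the ring. The forecaster reasoned that exchanging two pi bonds for two new single bonds should release much energy, and it expected the four-membered ring and the lost conjugation to moderate that gain.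

For the numbers, one convention applies: unless something else is named, an energy here is an electronic energy at ωB97M-V/def2-TZVP on geometries from B3LYP-D3(BJ)/def2-SVP in the gas phase, and a barrier is counted from the separated molecules. The calculation finds a 12.5 kcal/mol barrier in electronic energy above the separated molecules at ωB97M-V/def2-TZVP//B3LYP-D3(BJ)/def2-SVP in the gas phase for this step. The blind forecast of 31.0 kcal/mol for the barrier in electronic energy above the separated molecules at ωB97M-V/def2-TZVP//B3LYP-D3(BJ)/def2-SVP in the gas phase lies 18.5 kcal/mol over the calculated value.

The zero can also be the complex that the two partners form, and from there the same saddle point shows a 15.9 kcal/mol barrier in electronic energy above the complex of the two partners at ωB97M-V/def2-TZVP//B3LYP-D3(BJ)/def2-SVP in the gas phase. To see how far apart the two zeros lie, the count can be repeated at the level of the geometries. Counted from the complex of the two partners the barrier in electronic energy at B3LYP-D3(BJ)/def2-SVP in the gas phase is 5.8 kcal/mol higher than counted from the separated molecules. Keep basis-set superposition in mind: with a double-zeta basis, partners that sit close use each other's basis functions, so the complex and the saddle point both come out a few kcal/mol too low relative to the separated molecules.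

On the geometries optimised at B3LYP-D3(BJ)/def2-SVP, the saddle point's and those of the minima on both sides, the barrier in electronic energy above the separated molecules in the gas phase comes to 5.8 kcal/mol at B3LYP-D3(BJ)/def2-SVP, 12.8 kcal/mol at M06-2X/6-311+G(d,p), 10.8 kcal/mol at M06-2X/6-31G(d), 13.2 kcal/mol at ωB97X-D/6-311+G(d,p) and 12.5 kcal/mol at ωB97M-V/def2-TZVP. Set against the geometry's own level, going from B3LYP-D3(BJ)/def2-SVP to M06-2X/6-31G(d)//B3LYP-D3(BJ)/def2-SVP, in electronic energy in the gas phase, raises the barrier, counted from the separated molecules, by 5.0 kcal/mol, and going from B3LYP-D3(BJ)/def2-SVP to M06-2X/6-311+G(d,p)//B3LYP-D3(BJ)/def2-SVP, in electronic energy in the gas phase, raises the barrier, counted from the separated molecules, by 7.0 kcal/mol. A third comparison completes the set: going from B3LYP-D3(BJ)/def2-SVP to ωB97X-D/6-311+G(d,p)//B3LYP-D3(BJ)/def2-SVP, in electronic energy in the gas phase, raises the barrier, counted from the separated molecules, by 7.5 kcal/mol.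

Continuum solvent enters last, with two models for each of two solvents. Going from the gas phase to a conductor-like polarizable continuum model of acetonitrile at B3LYP-D3(BJ)/def2-SVP, in electronic energy, moves the barrier, counted from the separated molecules, by 0.5 kcal/mol, which counts as about the same, and going from the gas phase to the SMD (solvation model based on density) continuum model of acetonitrile at B3LYP-D3(BJ)/def2-SVP, in electronic energy, moves the barrier, counted from the separated molecules, by 0.2 kcal/mol, which counts as about the same. The other solvent gives a pair of its own: going from the gas phase to a conductor-like polarizable continuum model of toluene at B3LYP-D3(BJ)/def2-SVP, in electronic energy, moves the barrier, counted from the separated molecules, by 0.3 kcal/mol, which counts as about the same, and going from the gas phase to the SMD (solvation model based on density) continuum model of toluene at B3LYP-D3(BJ)/def2-SVP, in electronic energy, moves the barrier, counted from the separated molecules, by 0.2 kcal/mol, which counts as about the same.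

The step leads on to the lactone. The path ends with a -35.8 kcal/mol reaction energy in electronic energy between the minima at the two ends of the path at ωB97M-V/def2-TZVP//B3LYP-D3(BJ)/def2-SVP in the gas phase. The geometry's own level gives a -31.6 kcal/mol reaction energy in electronic energy between the minima at the two ends of the path at B3LYP-D3(BJ)/def2-SVP in the gas phase. The two sides show a -40.1 kcal/mol reaction energy in electronic energy between the separate, relaxed molecules of the two sides at ωB97M-V/def2-TZVP//B3LYP-D3(BJ)/def2-SVP in the gas phase. The blind forecast of -24.0 kcal/mol for the reaction energy in electronic energy between the separate, relaxed molecules of the two sides at ωB97M-V/def2-TZVP//B3LYP-D3(BJ)/def2-SVP in the gas phase lies 16.1 kcal/mol over the calculated value.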